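The methyl member: `CO[C:6](=O)[CH-:5][N+:1](C)(C)[C@H:2](C)[CH:7]=[CH2:4]>>CO[C:6](=O)[C@H:5]([CH2:4]/[CH:7]=[CH:2]/C)[N:1](C)C`. The cyanomethyl member: `CO[C:6](=O)[CH-:5][N+:1](C)(C)[C@H:2](CC#N)[CH:7]=[CH2:4]>>CO[C:6](=O)[C@H:5]([CH2:4]/[CH:7]=[CH:2]/CC#N)[N:1](C)C`.

Read from left to right, both reactions drawn here are of one class: each is a [2,3]-sigmatropic rearrangement of an allylic sulfonium or ammonium ylide.

One change between the two structures: the group on C2 is a methyl group in the methyl member and a cyanomethyl group, a methylene carrying a cyano group, in the cyanomethyl member. All other atoms are the same, so the labels carry over. Each reactant is an ammonium ylide. N1 has the positive charge and two methyl groups, and the neighbouring C5 has the negative charge and is joined to C6, the carbonyl carbon of the methyl ester. The remaining substituent on N1 is an allyl unit, running from the stereocentre C2 through C7 to the terminal C4, with the double bond between C7 and C4.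

In both members, C4-C5 forms and C2-N1 breaks. C4-C7 drops to a single bond and C7-C2 rises to a double bond. The changed group therefore sits directly on a reacting atom, C2, one end of the bond that breaks. Each product is a neutral tertiary amine with its dimethylamino group and ester on the stereocentre C5. The chain on C5 runs through C4 to a trans double bond between C7 and C2, and C2 keeps the member's group.

A barrier means, for both members, the height above the reactant at its lowest located minimum; the barriers are given in electronic energy, in the gas phase; each structure is the one optimised at B3LYP-D3(BJ)/def2-SVP, whatever the level of its energy; which barrier is the lower is said only for gaps over 1.0 kcal/mol.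

At B3LYP/def2-SVP, the methyl member has a barrier of 3.3 kcal/mol and the cyanomethyl member one of 8.6 kcal/mol, a gap of 5.3 kcal/mol with the methyl member as the lower.

At B3LYP-D3(BJ)/def2-SVP one finds a barrier of 3.5 kcal/mol for the methyl member and of 8.6 kcal/mol for the cyanomethyl member: the two lie 5.1 kcal/mol apart, and the methyl member has the lower barrier.

Going from B3LYP/def2-SVP to B3LYP-D3(BJ)/def2-SVP, the barrier of the methyl member moves by +0.2 kcal/mol, that of the cyanomethyl member by 0.0 kcal/mol; the cyanomethyl member's barrier less the methyl member's makes a gap of +5.3 kcal/mol before the change and of +5.1 kcal/mol after, a move of 0.2 kcal/mol.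

Among 30 counted pairs that 38 reactions of the class form, barriers move by 0.6 kcal/mol in the median, gaps by 0.6 kcal/mol, each taken without its sign; in eight of ten pairs the gap moves by 1.0 kcal/mol at most; the order that is called at B3LYP/def2-SVP, in 16 pairs, stands at B3LYP-D3(BJ)/def2-SVP in 13, is turned round in none and is too close to call in 3; this pair is among those counted.

With a further pair of the class in view, carry the gap over from B3LYP/def2-SVP to B3LYP-D3(BJ)/def2-SVP unchanged and allow 1.0 kcal/mol, which covers eight cases of ten; a barrier by itself moves by 0.6 kcal/mol in the median, no further than a gap (0.6 kcal/mol); these numbers are on the change of level alone, not on how true either level is.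

For this pair the gap's move is 0.2 kcal/mol: within the 1.0 kcal/mol that covers eight cases of ten; the order of the two holds, with the methyl member the lower at B3LYP/def2-SVP as at B3LYP-D3(BJ)/def2-SVP.

How often such an estimate holds was counted on some computed cases of the class; for further cases it may hold less often.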